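`O(CC)C(Cc1c2c([n:8](c1C)[CH:2]1[CH2:6][CH2:5][N:4]([CH2:1][CH2:7]1)[CH3:3])ccc(c2)OC(C)=O)=O`

Start with what sits still on both sides of this step: the indole core, the methyl on the carbon beside N8, the ethyl ester arm on its methylene link, and the acetoxy group on the benzene ring all come through untouched. Here's the molecule: `O(CC)C(Cc1c2c([n:8](c1C)[CH:2]1[CH2:6][CH2:5][N:4]([CH2:1][CH2:7]1)[CH3:3])ccc(c2)OC(C)=O)=O`. No bond forms or breaks: this is a piperidine ring moving out of its chair. Let me read the labels carefully. The saturated ring runs C2-C6-C5-N4-C1-C7, with a bond from C7 back to C2 completing it. N4 is the ring nitrogen, and it carries methyl C3. Straight across the ring sits C2, which holds the whole indole through its bond to N8. Everything that folds lies in this ring, and the indole simply rides on C2. The origin of the energies and coordinates is OrbMol v2, a neural network potential. The drawing leaves plenty open, and these are my questions. Which way do C3 and N8 point at the start? Is this starting chair the lower one? What shape does the ring reach at the end of the step? How does the pucker run along the path, and what does N4 do on the way? And what does the trip cost? In the chair, C3 on N4 is axial and N8 on C2 is equatorial. Whether this chair is the lower of the two was not computed. A chair stands at the start and a twist-boat at the end. The potential mimics ωB97M-V in def2-TZVPD. At the saddle point the total pucker of the ring comes to 0.54 Å; it is 0.56 Å in the chair and 0.78 Å in the twist-boat. In the chair the angle sum at N4 is about 335°, at the saddle point 341°, in the twist-boat about 335°. Gas-phase electronic energy is meant, counted from the starting form. Now the cost: the ring faces a climb of 11.1 kcal/mol to the saddle point. The path was traced from a single initial conformer. The end lies 3.4 kcal/mol above the start. From there, the twist-boat faces a return barrier of 7.7 kcal/mol. The opposite chair lies beyond this step and was not calculated.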